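`C[C:5](=[NH:9])[O:3][CH2:2]/[CH:1]=[CH:4]/C1OCCO1`

A methyl group sits on C5, which carries a double bond to N9 and a single bond to O3. N9 bears one hydrogen. O3 is bonded to the methylene carbon C2, C2 to C1, and C1 by a double bond to C4. C4 bears a dioxolane ring, a five-membered ring with two oxygen atoms. The step as drawn is `C[C:5](=[NH:9])[O:3][CH2:2]/[CH:1]=[CH:4]/C1OCCO1>>C[C:5]([NH:9][C@H:4](C1OCCO1)[CH:1]=[CH2:2])=[O:3]`. The step drawn here, read from left to right, is a [3,3]-sigmatropic rearrangement of an allylic imidate to an amide (the Overman type). N9-C4 forms and O3-C2 breaks. In the same step C5-O3 rises to a double bond, N9-C5 drops to a single bond, C2-C1 rises to a double bond and C1-C4 drops to a single bond. At the transition state the reacting atoms N9, C5, O3, C2, C1 and C4 form a ring of six atoms, in the chair shape.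

The forecaster reasoned that turning the imidate into an amide should give a large driving force. A step with that driving force should have an early transition state. The forecaster expected a single stage with one transition state and no intermediate. The forecaster reasoned that O3 would be a reasonable leaving partner, so O3-C2 should run slightly ahead of N9-C4. It judged that neither the methyl group on C5 nor the dioxolane group on C4 would do much to lower the barrier.

Energies are given in electronic energy at B3LYP-D3(BJ)/def2-SVP in the gas phase and a barrier is counted from the minimum at the reactant end of the path, unless something else is named, and the bond orders are of Wiberg's kind, in the IAO basis. The bonds to watch are N9-C4 and O3-C2: at 1% of the stretch of the path in which the bonds change, the electronic energy at B3LYP-D3(BJ)/def2-SVP in the gas phase is 19.6 kcal/mol above the minimum at the reactant end of the path, with N9-C4 at 2.46 Å (bond order 0.05), O3-C2 at 1.50 Å (0.86). Where does the transition state lie? 42% of the stretch of the path in which the bonds change lies before the transition state. Again the eye goes to N9-C4 and O3-C2: at 42% of the stretch of the path in which the bonds change, the electronic energy at B3LYP-D3(BJ)/def2-SVP in the gas phase is 33.5 kcal/mol above the minimum at the reactant end of the path, with N9-C4 at 2.16 Å (bond order 0.33), O3-C2 at 1.94 Å (0.41).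

Do O3-C2 and N9-C4 change together or one after the other? O3-C2 has made half of its change by 38% of the stretch of the path in which the bonds change, and N9-C4 has made half of its change by 54% of that stretch. The blind forecast that O3-C2 would change before N9-C4 along the path has the numbers leaning in its favour: they put O3-C2 ahead, though not by enough on every measure for a firm call. The blind forecast that the transition state would be early does not hold: at the transition state the two forming and breaking bonds stand, on average, at 44% of their change in bond order; under 40% counts as early and over 60% as late, so it is central; the per cent of the stretch measures something else, the place on the way. On the course of the path, the blind forecast that the path would run in one stage holds: along the path the bonds change in one stage.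

How high is the climb? The calculation gives a barrier of 39.3 kcal/mol in electronic energy above the minimum at the reactant end of the path at ωB97M-V/def2-TZVP//B3LYP-D3(BJ)/def2-SVP in the gas phase. Along the path itself the climb amounts to a barrier of 33.5 kcal/mol in electronic energy above the minimum at the reactant end of the path at B3LYP-D3(BJ)/def2-SVP in the gas phase. The blind forecast of 28.0 kcal/mol for the barrier in electronic energy above the minimum at the reactant end of the path at B3LYP-D3(BJ)/def2-SVP in the gas phase was 5.5 kcal/mol too low.

From the point at 42% of the stretch of the path in which the bonds change, the energy has 53.4 kcal/mol yet to fall to the minimum at the product end of the path. The whole step has a reaction energy of -19.9 kcal/mol in electronic energy between the minima at the two ends of the path at B3LYP-D3(BJ)/def2-SVP in the gas phase.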